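In `CC1(/[N:1]=[CH:6]\N)CC1O` the imine nitrogen N1 is bonded to a ring carbon of a cyclopropane that also carries a methyl group, and the neighbouring ring carbon bears a hydroxyl group. N1 is doubly bonded to C6. C6 in turn carries an amino group and the hydrogen H6. In the product `CC1([NH:1][C-:6]=[NH2+])CC1O` the former H6 stands on N1, C6 is left with two neighbours and a formal negative charge, and the former amino nitrogen is drawn doubly bonded to C6 with a formal positive charge. Read as bonds, N1-H6 forms and C6-H6 breaks, while C6-N1 drops to a single bond. The hydrogen moves between two atoms that are bonded to each other, so at the saddle point the reacting atoms N1, C6 and H6 form a ring of three atoms. The cyclopropane, the methyl group and the hydroxyl group keep all their bonds as drawn.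

The saddle point and the minima on both sides of it were optimised at B3LYP-D3(BJ)/def2-SVP, in the gas phase. Every other level enters as a single point on those structures. Two questions are open. How high is the barrier of this hydrogen shift at the level of the geometries? What do the other two levels make of the same saddle point and the same minima?

A convention comes before any energy: barriers are counted from the minimum at the reactant end of the path; unless something else is named they are given in electronic energy, in the gas phase, at B3LYP-D3(BJ)/def2-SVP. For the transfer of H6 the calculation finds a barrier of 71.7 kcal/mol in electronic energy above the minimum at the reactant end of the path at B3LYP-D3(BJ)/def2-SVP in the gas phase. Next in the sequence of levels comes a barrier of 71.4 kcal/mol in electronic energy above the minimum at the reactant end of the path at B3LYP/def2-SVP//B3LYP-D3(BJ)/def2-SVP in the gas phase. The third level yields a barrier of 70.8 kcal/mol in electronic energy above the minimum at the reactant end of the path at ωB97M-V/def2-TZVP//B3LYP-D3(BJ)/def2-SVP in the gas phase.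

The energy of the product minimum against the reactant minimum is taken through the levels in the same sequence. The optimisation level has a 22.3 kcal/mol reaction energy in electronic energy between the minima at the two ends of the path at B3LYP-D3(BJ)/def2-SVP in the gas phase. The single points provide a 22.4 kcal/mol reaction energy in electronic energy between the minima at the two ends of the path at B3LYP/def2-SVP//B3LYP-D3(BJ)/def2-SVP in the gas phase and a 20.9 kcal/mol reaction energy in electronic energy between the minima at the two ends of the path at ωB97M-V/def2-TZVP//B3LYP-D3(BJ)/def2-SVP in the gas phase.

There remain the shifts of the barrier against the level of the geometries. For the second level, going from B3LYP-D3(BJ)/def2-SVP to B3LYP/def2-SVP//B3LYP-D3(BJ)/def2-SVP, in electronic energy in the gas phase, moves the barrier, counted from the minimum at the reactant end of the path, by 0.3 kcal/mol, which counts as about the same. For the third level, going from B3LYP-D3(BJ)/def2-SVP to ωB97M-V/def2-TZVP//B3LYP-D3(BJ)/def2-SVP, in electronic energy in the gas phase, moves the barrier, counted from the minimum at the reactant end of the path, by 0.9 kcal/mol, which counts as about the same.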